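The reacting atoms of this step form a ring of six atoms at the saddle point, in the reaction `CC[CH:1]=[O:4].C=[C:2]([NH2:3])[CH2:6]C>>CC[CH:1]([OH:4])[CH2:6]C.C=[C:2]=[NH:3]`.

A class here gathers steps in which the same bonds change; in this step a carbon-carbon bond forms, a hydrogen-oxygen bond forms, a carbon-carbon bond breaks, a hydrogen-nitrogen bond breaks, a carbon-nitrogen single bond becomes a double bond and a carbon-oxygen double bond becomes a single bond; its fellow members are steps that start from two molecules, from a public data set, recomputed here. In the steps of one class the same bonds change and the same ones share an atom; the members have at most 10 non-hydrogen atoms.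

Which atoms does that ring hold? It holds C1 and O4 of one molecule and H3, N3, C2 and C6 of the other.

What are the two molecules? The aldehyde `CC[CH:1]=[O:4]` is propanal: C1 bears one hydrogen and an ethyl group and has a double bond to O4. The other molecule, `C=[C:2]([NH2:3])[CH2:6]C`, is a primary enamine: C2 has a double bond to a terminal methylene carbon and single bonds to N3 and C6. N3 is an amino nitrogen with two hydrogens, one of them H3, and C6 is a methylene carbon bearing a methyl group.

Which bonds change? C2-C6 breaks and C6-C1 forms. N3-H3 breaks and H3-O4 forms. C1-O4 drops to a single bond, and C2-N3 rises to a double bond.

What is new on the product side? The secondary alcohol `CC[CH:1]([OH:4])[CH2:6]C` has C1 bearing two ethyl groups, one of them through the new C6-C1 bond, and a hydroxyl group made of O4 and the former H3. The ethenimine `C=[C:2]=[NH:3]` has C2 with double bonds to the terminal methylene carbon and to N3, and N3 bears one hydrogen.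

In this class two molecules meet at the saddle point; level, geometries and harmonic frequencies: B3LYP-D3(BJ)/def2-SVP; ideal gases, 298.15 K, 1 atm each; barriers count from the separated molecules. A Gibbs free energy of activation adds to the electronic barrier the changes in zero-point energy, thermal enthalpy and, times minus the temperature, entropy. A correction of +10.1 kcal/mol leads from this step's barrier of 80.8 kcal/mol in electronic energy to 90.9 kcal/mol in free energy. Two molecules become one unit at the saddle point, so free motion turns into vibration: the entropy term alone comes to +13.5 kcal/mol. +11.3 kcal/mol is the median correction over 92 of the class's steps, and +9.6 kcal/mol to +12.6 kcal/mol holds four in five of them; the step told here lies inside that range. For a further step of the class: its electronic barrier plus 11.3 kcal/mol, margin 1.7 kcal/mol: enough in at least four of five counted steps. This step's own sum, 92.1 kcal/mol, misses the computed 90.9 kcal/mol by 1.2 kcal/mol: inside the margin. On the same geometries the more reliable ωB97M-V/def2-TZVP gives this step an electronic barrier of 88.8 kcal/mol.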